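Notes to self on the cycloaddition of `C[C:5]#[N+:2][CH2-:8]` with `CN(C)/[CH:4]=[CH:1]/C=O`.

Start with what the drawings show. In the three-atom partner, C8 is a methylene end carrying the formal negative charge, N2 in the middle carries the formal positive charge, and C5 is triply bonded to N2 and bears a methyl group. In the alkene partner, C4 carries the dimethylamino group and C1 carries the aldehyde group, with the two substituents trans across the double bond. The product is `CN(C)[C@@H:4]1[CH2:8][N:2]=[C:5](C)[C@H:1]1C=O`, a five-membered ring holding one nitrogen.

Reading the ring off the product gives the bond changes. C5-C1 forms, which puts the methyl-bearing carbon next to the aldehyde-bearing carbon. C8-C4 forms, which puts the methylene next to the carbon with the dimethylamino group. C1-C4 drops to a single bond. The formal charges on N2 and C8 are gone in the product, and C5 ends up doubly bonded to N2.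

Questions to carry along the path. Where do the four reacting carbons stand at the reactant end of the bond-changing stretch, and what is the energy there? Where on that stretch does the transition state lie? How high is the barrier? Do the bond changes come in one stage or in several? Where does each of the two new bonds reach the midpoint of its change? What do the new bonds look like close to the product end?

Conventions, so I can read these notes again: unless something else is named, an energy here is an electronic energy at B3LYP-D3(BJ)/def2-SVP in the gas phase, and a barrier is counted from the complex of the two partners; and the bond orders are of Wiberg's kind, in the IAO basis.

Reactant end. The things to look at are the two carbon-carbon gaps across which the ring has to close: at 1% of the stretch of the path in which the bonds change the electronic energy at B3LYP-D3(BJ)/def2-SVP in the gas phase is 9.9 kcal/mol above the complex of the two partners, with C5-C1 at 2.76 Å (bond order 0.03), C8-C4 at 2.91 Å (0.07).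

Next thing to look for is the top of the profile. In the calculation, the transition state lies at 41% of the stretch of the path in which the bonds change, and judged by how far the bond changes have come, the transition state is early. At this saddle point the aldehyde carbonyl group is s-trans to the reacting C1-C4 double bond. For the climb, the optimised path has a barrier in electronic energy above the complex of the two partners at B3LYP-D3(BJ)/def2-SVP in the gas phase that comes to 15.9 kcal/mol. A single-point check on the same geometries gives a barrier in electronic energy above the complex of the two partners at ωB97M-V/def2-TZVP//B3LYP-D3(BJ)/def2-SVP in the gas phase that comes to 16.1 kcal/mol.

Now the staging question: along the path the bonds change in one stage. For the two new bonds taken one at a time, C8-C4 reaches half of its change at 52% of the stretch of the path in which the bonds change, and C5-C1 reaches half of its change at 62% of that stretch.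

Product end. Look again at the same two contacts, now as ring bonds, and at the energy relative to the starting complex: at 96% of the stretch of the path in which the bonds change the electronic energy at B3LYP-D3(BJ)/def2-SVP in the gas phase is 28.3 kcal/mol below the complex of the two partners, with C5-C1 at 1.70 Å (bond order 0.86), C8-C4 at 1.64 Å (0.92).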